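Two bonds have to be made in `Fc1ccc([N:5]=[N+:1]=[N-:4])cc1.CCOC(=O)C[C:2]#[CH:9]>>CCOC(=O)C[c:2]1[n:5](-c2ccc(F)cc2)[n:1][n:4][cH:9]1`: N5-C2 and N4-C9, and the drawing has none marked to break. Let us read the partners off the board. N5 carries the fluorophenyl ring, C2 carries the methylene of the ester chain, and C9 keeps its hydrogen. The product has a new ring with five members. The step drawn here, read from left to right, is a 1,3-dipolar cycloaddition of an azide to an alkyne.

So what are we asking? How high is the barrier of this step? And when we quote that barrier, how far does the number move with the kind of energy, the level and the medium?

We need a convention on the board before any energy goes up. Unless the sentence names something else, read every energy as electronic energy at ωB97M-V/def2-TZVP on geometries from B3LYP-D3(BJ)/def2-SVP in the gas phase and every barrier as measured from the separated molecules. In those terms the calculation gives the step a 16.9 kcal/mol barrier above the separated molecules, in electronic energy at ωB97M-V/def2-TZVP//B3LYP-D3(BJ)/def2-SVP in the gas phase.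

Now we go through the kinds of energy, one at a time, at the same saddle point. Our next entry is a 17.8 kcal/mol barrier above the separated molecules, in electronic energy with zero-point energy at ωB97M-V/def2-TZVP//B3LYP-D3(BJ)/def2-SVP in the gas phase. One column along, we write a 17.3 kcal/mol barrier above the separated molecules, in enthalpy at ωB97M-V/def2-TZVP//B3LYP-D3(BJ)/def2-SVP in the gas phase. Then comes a 31.4 kcal/mol barrier above the separated molecules, in free energy (harmonic, 1 atm) at ωB97M-V/def2-TZVP//B3LYP-D3(BJ)/def2-SVP in the gas phase. With the low modes treated differently, we have a 32.3 kcal/mol barrier above the separated molecules, in free energy (low modes after Grimme, 1 atm) at ωB97M-V/def2-TZVP//B3LYP-D3(BJ)/def2-SVP in the gas phase.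

One more choice remains for us. For a dissolved species, the standard state of a free energy is the reference concentration at which that free energy is stated, in place of a reference pressure. On that footing the step has a 29.5 kcal/mol barrier above the separated molecules, in free energy (harmonic, 1 M) at ωB97M-V/def2-TZVP//B3LYP-D3(BJ)/def2-SVP in the gas phase. Its companion entry is a 30.4 kcal/mol barrier above the separated molecules, in free energy (low modes after Grimme, 1 M) at ωB97M-V/def2-TZVP//B3LYP-D3(BJ)/def2-SVP in the gas phase.

Next we keep the geometries and swap the method. Side by side, the barrier in electronic energy above the separated molecules in the gas phase, always with the saddle point and the minima on both sides as optimised at B3LYP-D3(BJ)/def2-SVP, comes to 10.4 kcal/mol at B3LYP-D3(BJ)/def2-SVP, 8.6 kcal/mol at B3LYP-D3(BJ)/6-31G(d), 16.6 kcal/mol at M06-2X/6-311+G(d,p), 10.9 kcal/mol at PBE0-D3(BJ)/def2-SVP and 16.9 kcal/mol at ωB97M-V/def2-TZVP. Against the level of the geometries, going from B3LYP-D3(BJ)/def2-SVP to B3LYP-D3(BJ)/6-31G(d)//B3LYP-D3(BJ)/def2-SVP, in electronic energy in the gas phase, lowers the barrier, counted from the separated molecules, by 1.8 kcal/mol. Our second comparison reads the same way: going from B3LYP-D3(BJ)/def2-SVP to M06-2X/6-311+G(d,p)//B3LYP-D3(BJ)/def2-SVP, in electronic energy in the gas phase, raises the barrier, counted from the separated molecules, by 6.2 kcal/mol. For the third, going from B3LYP-D3(BJ)/def2-SVP to PBE0-D3(BJ)/def2-SVP//B3LYP-D3(BJ)/def2-SVP, in electronic energy in the gas phase, moves the barrier, counted from the separated molecules, by 0.5 kcal/mol: the two values count as about the same.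

What happens when we surround the molecules with a continuum? Taking the polar medium on our list, the barrier, counted from the separated molecules, rises by 2.2 kcal/mol on the way from the gas phase into a conductor-like polarizable continuum model of acetonitrile, at B3LYP-D3(BJ)/def2-SVP, in electronic energy. With its second model, the barrier, counted from the separated molecules, rises by 1.3 kcal/mol on the way from the gas phase into the SMD (solvation model based on density) continuum model of acetonitrile, at B3LYP-D3(BJ)/def2-SVP, in electronic energy. Turning to the other medium, the barrier, counted from the separated molecules, rises by 1.3 kcal/mol on the way from the gas phase into a conductor-like polarizable continuum model of toluene, at B3LYP-D3(BJ)/def2-SVP, in electronic energy. In its second model, the barrier, counted from the separated molecules, moves by 0.6 kcal/mol on the way from the gas phase into the SMD (solvation model based on density) continuum model of toluene, at B3LYP-D3(BJ)/def2-SVP, in electronic energy: the two values count as about the same.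

Where does the step lead us? The path ends with a -63.2 kcal/mol reaction energy between the minima at the two ends of the path, in electronic energy at B3LYP-D3(BJ)/def2-SVP in the gas phase. We also write down a -65.4 kcal/mol reaction energy between the minima at the two ends of the path, in electronic energy at ωB97M-V/def2-TZVP//B3LYP-D3(BJ)/def2-SVP in the gas phase.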